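Start with what is drawn: `[N-:3]=[N+:9]=[O:8]` and `CCOC(=O)C[C:6]#[CH:1]`. One molecule is a bare chain of three atoms, with the formal negative charge on N3 at one end, the formal positive charge on N9 in the middle, and O8 at the other end. Nothing else is attached to any of them. The other molecule has a triple bond, C6-C1, and its two carbons are plainly different. C1 carries a hydrogen. C6 carries a methylene group, and that methylene is joined to the ethyl ester group, so the ester group stands one atom away from the reacting carbon and not on it.

What can the drawing settle? It settles which atoms have to meet. Each end of the chain has to find a carbon, and there are two ways of pairing them. On the path named substituted carbon at oxygen, O8-C6 forms and N3-C1 forms, as in `[N-:3]=[N+:9]=[O:8].CCOC(=O)C[C:6]#[CH:1]>>CCOC(=O)C[c:6]1[o:8][n:9][n:3][cH:1]1`, and the product is `CCOC(=O)C[c:6]1[cH:1][n:3][n:9][o:8]1`. On the path named substituted carbon at nitrogen, the pairing is crossed: N3-C6 forms and O8-C1 forms, as in `[N-:3]=[N+:9]=[O:8].CCOC(=O)C[C:6]#[CH:1]>>CCOC(=O)C[c:6]1[n:3][n:9][o:8][cH:1]1`, and the product is `CCOC(=O)C[c:6]1[cH:1][o:8][n:9][n:3]1`. Each product has a ring of five atoms. The ring carbon C6 keeps the side chain in both, and C1 keeps its hydrogen. In one product C6 is bonded to the ring oxygen O8, in the other to the ring nitrogen N3. In each path the reacting atoms form a ring of five at the transition state.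

The drawing leaves three things open. How far have the new bonds come at each transition state? How high is each barrier? And do the two paths stand apart, in height or in the way their bonds form?

A question on how far a bond has come needs a measure. The bond orders are of Wiberg's kind, in the IAO basis, at B3LYP-D3(BJ)/def2-SVP. Take the pairing of O8 with C6 and N3 with C1: O8-C6 has made 22% of its change in bond order at the transition state of the substituted carbon at oxygen path, and N3-C1 has made 32% of its change in bond order. Now the crossed pairing, N3 with C6 and O8 with C1: O8-C1 has made 25% of its change in bond order at the transition state of the substituted carbon at nitrogen path, and N3-C6 has made 29% of its change in bond order. Is one of these two new bonds out in front? At the transition state of the substituted carbon at nitrogen path, N3-C6 and O8-C1 are about equally far along.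

Now the heights, and a sceptic wants the convention named at the outset. Unless something else is named, barriers are counted from the separated molecules and given in electronic energy, in the gas phase, at ωB97M-V/def2-TZVP//B3LYP-D3(BJ)/def2-SVP. Set side by side, the barrier in electronic energy above the separated molecules at ωB97M-V/def2-TZVP//B3LYP-D3(BJ)/def2-SVP in the gas phase on the substituted carbon at nitrogen path, 28.6 kcal/mol, and that on the substituted carbon at oxygen path, 28.0 kcal/mol, are about the same. How wide is the gap between the two? The barrier in electronic energy above the separated molecules at ωB97M-V/def2-TZVP//B3LYP-D3(BJ)/def2-SVP in the gas phase of the substituted carbon at oxygen path and that of the substituted carbon at nitrogen path lie 0.6 kcal/mol apart, which counts as about the same. Can a verdict be drawn from that? The substituted carbon at oxygen path and the substituted carbon at nitrogen path lie too close to name a winner. Do the two ends of the paths stand apart, at least? The reaction energy in electronic energy between the separate, relaxed molecules of the two sides at ωB97M-V/def2-TZVP//B3LYP-D3(BJ)/def2-SVP in the gas phase on the substituted carbon at nitrogen path, -47.8 kcal/mol, and that on the substituted carbon at oxygen path, -47.8 kcal/mol, are about the same.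

Where, then, do the two transition states differ? Overall progress of the new bonds comes up for checking next: the mean share of their change in bond order that the two forming bonds have made at the transition state of the substituted carbon at nitrogen path, 27%, and that at the transition state of the substituted carbon at oxygen path, 27%, are about the same. And where does each saddle point stand along its path? The transition state is early in both paths. How evenly do the two new bonds come on in each? The synchronicity at the transition state of the substituted carbon at oxygen path, 0.81, is smaller than that at the transition state of the substituted carbon at nitrogen path, 0.92.

One check remains: how do the two heights look at the level used for the geometries? The barrier in electronic energy above the separated molecules at B3LYP-D3(BJ)/def2-SVP in the gas phase on the substituted carbon at nitrogen path, 23.3 kcal/mol, is higher than that on the substituted carbon at oxygen path, 22.0 kcal/mol.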